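`FC(F)[C:1]1=[CH:4][C:6](=[O:5])[C:7](=[O:3])[O:8]1>>FC(F)[C:1]([CH:4]=[C:6]=[O:5])=[O:8].[C-:7]#[O+:3]`

`C[Si](C)(C)O[C:1]1=[CH:4][C:6](=[O:5])[C:7](=[O:3])[O:8]1>>C[Si](C)(C)O[C:1]([CH:4]=[C:6]=[O:5])=[O:8].[C-:7]#[O+:3]`

The pair shown is made of two reactions of a single class: each time, from left to right as drawn, a loss of carbon monoxide from a furan-2,3-dione to an alpha-oxoketene.

The single change between the two structures is one group: a difluoromethyl group in the difluoromethyl member, a trimethylsiloxy group in the trimethylsiloxy member. Each left-hand side is one molecule with a five-membered ring. Its ring atoms are C1, C4, C6, C7 and O8; C6 carries O5 and C7 carries O3, each as a carbonyl oxygen, and C4-C1 is a double bond. Each right-hand side is two molecules: the open-chain alpha-oxoketene, in which C1 carries O8 and C4 links C1 to C6, which carries O5; and carbon monoxide, made up of C7 and O3. Two bonds break, O8-C7 and C7-C6, and the ring is gone. O8-C1 rises to a double bond, and C6-C4 rises to a double bond. C4-C1 drops to a single bond. C7-O3 is a triple bond on the right-hand side. On both sides the changed group is bonded directly to C1, itself an atom whose bonds change, as the shared end of O8-C1 and C4-C1.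

A difference of 1.0 kcal/mol or less is too close to call; above that, the lower reaction energy is the more negative or less positive one; right-hand side less left-hand side, taken between the separate, relaxed molecules of the two sides: that is either member's reaction energy; neither the kind of energy nor the level changes: each number is an electronic reaction energy at B3LYP-D3(BJ)/def2-SVP; the four numbers rest on the structures optimised in the gas phase.

In the gas phase the reaction energy of the difluoromethyl member is 16.5 kcal/mol and that of the trimethylsiloxy member 11.9 kcal/mol; the trimethylsiloxy member's reaction energy is the lower of the two, by 4.6 kcal/mol.

For the reaction energy in a conductor-like polarizable continuum model of acetonitrile the calculation returns 18.0 kcal/mol for the difluoromethyl member and 14.8 kcal/mol for the trimethylsiloxy member, so that the trimethylsiloxy member lies 3.2 kcal/mol lower.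

Subtracting the difluoromethyl member's reaction energy from the trimethylsiloxy member's gives the energy of a formal exchange: the trimethylsiloxy member's reaction forwards, the difluoromethyl member's backwards.

Putting the conductor-like model of acetonitrile in place of the gas phase shifts the difluoromethyl member's reaction energy by +1.5 kcal/mol and the trimethylsiloxy member's by +2.9 kcal/mol: the difference goes from -4.6 kcal/mol to -3.2 kcal/mol, a change of 1.4 kcal/mol.

Within the class (387 counted pairs from 281 reactions), a pair's difference changes by a median of 0.4 kcal/mol, against 1.8 kcal/mol for a reaction energy alone, both as sizes; in eight pairs out of ten the change is 1.0 kcal/mol or less; ranking is possible in the gas phase for 227 pairs: in the conductor-like model of acetonitrile the ranking comes out the same in 215, opposite in 1, too close to call in 11; this pair was itself counted for the class.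

In the case of one more pair from this class, take the difference in the conductor-like model of acetonitrile to be its value in the gas phase: within 1.0 kcal/mol of that value eight times out of ten; the lower member stays the lower in 215 of 227 pairs that can be ranked; single reaction energies are shifted at least twice as much, 1.8 kcal/mol against 0.4 kcal/mol in the median; what is measured is the change of medium, not the error of the continuum model.

This pair: a change of 1.4 kcal/mol in the difference, outside the 1.0 kcal/mol that covers eight pairs in ten; the ranking is the same both times: the trimethylsiloxy member lies lower in the gas phase and in the conductor-like model of acetonitrile.

How often such an estimate holds was counted on some computed cases of the class; for further cases it may hold less often.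

With the geometries unchanged, a better level, ωB97M-V/def2-TZVP, gives gas-phase reaction energies of +9.9 kcal/mol for the difluoromethyl member and +4.3 kcal/mol for the trimethylsiloxy member.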